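The bonds to make and to change can be read straight off the drawing: `C[c:5]1[cH:1][cH:9]c(=O)o[cH:8]1.c1ccc([C:7]#[CH:4])nc1>>C[C:5]1=[CH:1][C@H:9]2C(=O)O[C@@H:8]1[C:7](c1ccccn1)=[CH:4]2`. C9-C4 and C8-C7 form, and these are the two new carbon-carbon bonds of the step. No bond breaks: the link through the ring oxygen stays whole, and the carbonyl group stays where it is. The rest is a reshuffling of bond order. C9-C1 drops to a single bond, C5-C8 drops to a single bond, C1-C5 rises to a double bond, and C4-C7 goes from a triple bond to a double bond.

Now the partners, one at a time. One is a pyrone, a six-membered ring of five carbons and one oxygen, with the carbonyl group on a carbon next to that oxygen. Going round the ring from the carbonyl carbon, we meet C9, C1, C5 with its methyl group, C8, and then the ring oxygen. The four carbons C9, C1, C5 and C8 make up the diene stretch, and its two ends are C9 and C8. The other partner is a terminal alkyne: C4 carries a hydrogen, and C7 carries the pyridine ring through the ring carbon next to nitrogen.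

The pairing is fixed by the drawing. The pyridine-bearing C7 bonds to C8, the carbon that holds the ring oxygen, and C4 bonds to C9, the carbon next to the carbonyl carbon. In the product, the methyl-bearing C5 and the pyridine-bearing C7 therefore both flank C8. C8 and C9 each end up as a bridgehead carbon with one hydrogen, and three two-atom bridges span them: C1 and C5, C4 and C7, and the carbonyl carbon with the ring oxygen. The product is a bridged lactone carrying two carbon-carbon double bonds.

What does it take to bring these two partners through the saddle point of this step?

No structure was relaxed in a solvent: each number there rests on single points at the gas-phase geometries and is set against the gas phase; energies are electronic, at B3LYP-D3(BJ)/def2-SVP, the barrier counted from the complex of the two partners; 0.5 kcal/mol or less counts as about the same. The calculation finds a barrier of 23.0 kcal/mol in the gas phase. In acetonitrile the conductor-like model raises the barrier by 0.1 kcal/mol and SMD raises it by 0.2 kcal/mol: both count as about the same as in the gas phase. In toluene the conductor-like model leaves the barrier unchanged to the tenth of a kcal/mol and SMD leaves it unchanged to the tenth of a kcal/mol: both count as about the same as in the gas phase. In the conductor-like model the barrier comes out about the same in acetonitrile and in toluene: 0.1 kcal/mol apart. Charges are IAO charges. The labelled atoms are the pyrone ring carbons C9, C1, C5 and C8 and the alkyne carbons C4 and C7: C9-C4 and C8-C7 form, C9-C1 and C5-C8 drop to single bonds, C1-C5 rises to a double bond, and C4-C7 goes from a triple bond to a double bond. Signs aside, the labelled atoms bear about as much charge at the transition state as at the reactant end of the path. Of every 100 steps computed alike whose labelled atoms bear about as much charge, signs aside, at the transition state, acetonitrile in the conductor-like model lowers the barrier in 46, leaves it about the same in 36 and raises it in 18: this step is one of the 36 with about the same barrier; in SMD acetonitrile leaves this step's barrier about the same.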